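`Fc1c(F)c(F)c([C:6]#[N+:9][CH2-:4])c(F)c1F.CC[C:3](C(F)(F)F)=[O:5]`

The bonds that have to be made and broken in this step lie among the labelled atoms C3, C4, C6, N9 and O5 of the reaction `Fc1c(F)c(F)c([C:6]#[N+:9][CH2-:4])c(F)c1F.CC[C:3](C(F)(F)F)=[O:5]>>CC[C@:3]1(C(F)(F)F)[C:6](c2c(F)c(F)c(F)c(F)c2F)=[N:9][CH2:4][O:5]1`. As drawn, from left to right, this step is a 1,3-dipolar cycloaddition of a nitrile ylide to a carbonyl group. Two bonds are new on the product side: C6-C3 and C4-O5. Neither reactant loses an atom, and every atom of both stands in the one product molecule. What goes is multiple bonding: C3-O5 drops to a single bond, and the triple bond at N9 appears as a double bond on the product side. The ylide is built on a chain of three atoms, C6, N9 and C4. C6 carries a pentafluorophenyl group, a benzene ring with fluorine on each of its five other ring carbons. N9 bears the formal positive charge, and C4, a methylene end with two hydrogens, bears the formal negative charge. The second reactant is an open-chain ketone: C3 is the carbonyl carbon, O5 the carbonyl oxygen, and C3 carries an ethyl group and a trifluoromethyl group. The product is a neutral molecule with no formal charges, and its five-membered ring consists of C3, C6, N9, C4 and O5, with one oxygen and one nitrogen among the ring atoms. C3 is bonded there to four different groups, the ethyl group, the trifluoromethyl group, O5 and C6, and the product is drawn with one definite configuration at that centre. Each reaction energy is taken between the separate, relaxed molecules of the two sides; one set of geometries, optimised at B3LYP-D3(BJ)/def2-SVP, serves both levels; all energies are electronic energies in the gas phase. From B3LYP/def2-SVP to B3LYP-D3(BJ)/def2-SVP this step's reaction energy goes from -47.2 kcal/mol to -57.3 kcal/mol; that is a shift of -10.1 kcal/mol. Within the class, over 66 counted steps, shifts run from -8.9 kcal/mol to -5.2 kcal/mol in eight cases of ten, with a median of -7.1 kcal/mol; this step, not one of those counted, lies under that span. Given a further step of the class, the class's rule gives that step's reaction energy at B3LYP-D3(BJ)/def2-SVP as the one at B3LYP/def2-SVP less 7.1 kcal/mol, give or take 1.9 kcal/mol, that span's farthest reach from its median; the margin is on the shift between the two levels alone, not on how accurate either level is. This step by the rule: -47.2 kcal/mol less 7.1 kcal/mol comes to -54.3 kcal/mol; at B3LYP-D3(BJ)/def2-SVP the calculation gives -57.3 kcal/mol; the two values lie 3.0 kcal/mol apart, outside the margin; without the median shift the two values lie 10.1 kcal/mol apart.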